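Let us put the step on the board: `c1ccc(Cl)cc1COc1ccc(cc1)C[N:7](CC(=O)N)C.[Cl:4][CH2:6]C(NC)=O>>CNC(=O)[CH2:6][N@+:7](C)(CC(N)=O)Cc1ccc(OCc2cccc(Cl)c2)cc1.[Cl-:4]`. The forecaster reasoned at once that the main difficulty would be two neutral molecules becoming an ion pair with nothing around them to stabilize the growing separation of charge. It expected a late transition state with much of the charge developed. It argued that the carbonyl next to C6 should make this carbon considerably more reactive than a simple alkyl chloride. It expected the departing chloride to find contacts with the amide hydrogens, and it thought these contacts should lower the transition state substantially. The forecaster reasoned that the three groups on N7 would cost something, and that the neighbouring amide should slightly reduce the electron density on that nitrogen. It also expected a cost in free energy from bringing two separate molecules together. The forecaster inferred a single barrier from these opposing items. For the lengths, it reasoned that lateness should stretch the carbon-chlorine bond well beyond its normal length. It expected the forming N7-C6 bond to be fairly advanced and kept a little long by the groups on the nitrogen and by the help given to the chloride's departure.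

What happens here is a substitution of halide by a tertiary amine. In the reactants C6 carries Cl4, and in the products C6 is bonded to N7 and the chloride stands alone, so N7-C6 forms and C6-Cl4 breaks.

Now we turn to what the calculation gives us. Both energies and geometries rest on OrbMol v2 (a neural network potential). Before we write any height on the board, the zero is the separate molecules, in gas-phase free energy (low modes after Grimme, at 298 K and 1 atm), if nothing else is said. For this step we write up a 36.4 kcal/mol barrier. The blind guess of 27.0 kcal/mol for the barrier lay 9.4 kcal/mol too low. One initial conformer lies behind the barrier.

How far have the two bonds changed at the saddle point? GFN2-xTB supplied charges and Wiberg bond orders. We find a bond order of 0.37 for N7-C6 in the transition state beside a bond order of 0.49 for C6-Cl4. By these bond orders, the transition state lies earlier than the forecaster expected.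

Next we look at the distances around C6, one bond at a time. Take the bond to chlorine, where we write C6-Cl4 at 1.78 Å at the path's reactant end and C6-Cl4 at 2.32 Å in the transition state. The forecast of 2.40 Å for C6-Cl4 turned out 0.08 Å too long. Now the bond to nitrogen, where we write N7-C6 at 1.51 Å at the product end of the path and N7-C6 at 2.03 Å at the saddle point. The forecast of 2.00 Å for N7-C6 lay 0.03 Å too short. The potential imitates ωB97M-V with def2-TZVPD.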